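`[CH2:6]=[S+:8][O-:2].O=[N+]([O-])c1ccc([C:1]#[CH:3])cc1`

Two bonds have to be made, C6-C3 and O2-C1, and we put the whole step on the board: `[CH2:6]=[S+:8][O-:2].O=[N+]([O-])c1ccc([C:1]#[CH:3])cc1>>O=[N+]([O-])c1ccc([C:1]2=[CH:3][CH2:6][S:8][O:2]2)cc1`. Nothing on the drawing has to be broken outright. C6-S8 drops to a single bond, and C3-C1, a triple bond on the left, stands as a double bond on the right. C6 is the methylene end of the sulfine and O2 its oxygen end, with S8 between them. C1 carries the aryl group with its nitro substituent, and C3 carries the hydrogen of the alkyne. The product is a ring of five atoms as drawn: C1, C3, C6, S8 and O2. The step drawn here, read from left to right, is a 1,3-dipolar cycloaddition of a sulfine (a thiocarbonyl oxide) to an alkyne.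

We locate the saddle point and the minima on both sides at B3LYP-D3(BJ)/def2-SVP in the gas phase, and every other level here is a single point on those structures. At the saddle point the reacting atoms form a ring of five atoms. How high is the barrier at each level? By how much does each single point differ from the level of the geometry?

One convention for the board: unless something else is named, an energy here is an electronic energy at B3LYP-D3(BJ)/def2-SVP in the gas phase, and a barrier is counted from the separated molecules.

We begin with a change of basis set alone. Set against B3LYP-D3(BJ)/def2-SVP, B3LYP-D3(BJ)/def2-TZVP//B3LYP-D3(BJ)/def2-SVP raises the barrier, counted from the separated molecules, by 5.4 kcal/mol, both in electronic energy in the gas phase. The next single point uses another functional and another basis set. Set against B3LYP-D3(BJ)/def2-SVP, M06-2X/6-31G(d)//B3LYP-D3(BJ)/def2-SVP raises the barrier, counted from the separated molecules, by 4.8 kcal/mol, both in electronic energy in the gas phase. Keeping that functional, we return to the basis set of our first single point. Set against B3LYP-D3(BJ)/def2-SVP, M06-2X/def2-TZVP//B3LYP-D3(BJ)/def2-SVP raises the barrier, counted from the separated molecules, by 10.1 kcal/mol, both in electronic energy in the gas phase. For the remaining single point we go back to the basis set of the geometry and take a third functional. Set against B3LYP-D3(BJ)/def2-SVP, ωB97X-D/def2-SVP//B3LYP-D3(BJ)/def2-SVP raises the barrier, counted from the separated molecules, by 6.1 kcal/mol, both in electronic energy in the gas phase.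

Now the barriers themselves, in the same order of levels. Keeping the structures of the saddle point and of the minima on both sides as B3LYP-D3(BJ)/def2-SVP gave them, the barrier in electronic energy above the separated molecules in the gas phase is 9.0 kcal/mol at B3LYP-D3(BJ)/def2-SVP, 14.4 kcal/mol at B3LYP-D3(BJ)/def2-TZVP, 13.8 kcal/mol at M06-2X/6-31G(d), 19.1 kcal/mol at M06-2X/def2-TZVP and 15.1 kcal/mol at ωB97X-D/def2-SVP.

We turn to the two ends of the step, the separated reactants and the finished ring. How far apart in energy do they lie? Taking the levels in the same order, we start with a reaction energy in electronic energy between the separate, relaxed molecules of the two sides at B3LYP-D3(BJ)/def2-SVP in the gas phase that comes to -66.7 kcal/mol. Then come a reaction energy in electronic energy between the separate, relaxed molecules of the two sides at B3LYP-D3(BJ)/def2-TZVP//B3LYP-D3(BJ)/def2-SVP in the gas phase that comes to -47.6 kcal/mol and a reaction energy in electronic energy between the separate, relaxed molecules of the two sides at M06-2X/6-31G(d)//B3LYP-D3(BJ)/def2-SVP in the gas phase that comes to -70.6 kcal/mol. Closing the list, we have a reaction energy in electronic energy between the separate, relaxed molecules of the two sides at M06-2X/def2-TZVP//B3LYP-D3(BJ)/def2-SVP in the gas phase that comes to -53.7 kcal/mol and a reaction energy in electronic energy between the separate, relaxed molecules of the two sides at ωB97X-D/def2-SVP//B3LYP-D3(BJ)/def2-SVP in the gas phase that comes to -70.6 kcal/mol.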